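What does it cost to join these two molecules, and where does the highest point of that path lie between them and their product? The step as drawn is `C/[N+:4]([CH2-:7])=[CH:8]/[C:3](C)=O.C/[CH:2]=[N:6]/C>>C[N:4]1[CH2:7][N:6](C)[C@H:2](C)[C@H:8]1[C:3](C)=O`. As drawn, from left to right, this step is a 1,3-dipolar cycloaddition of an azomethine ylide to an imine. Partner A is `[CH2-:7]/[N+:4](C)=[CH:8]\[C:3](C)=O`, which bears C3, N4, C7 and C8, and partner B is `C/[CH:2]=[N:6]/C`, which bears C2 and N6.

Start with the drawing. In partner A, N4 bears a methyl group and a formal positive charge. It is joined to C8 by a double bond and to the methylene end C7, with its formal negative charge, by a single bond. C8 also carries the carbonyl group at C3, which has a methyl group of its own. In partner B, C2 is double-bonded to N6, and each of these two atoms bears a methyl group. Two bonds form, C8-C2 and C7-N6. C2-N6 and N4-C8 each drop to a single bond. The product is a five-membered ring. In it, C7 links the two nitrogens, and C2 and C8 are stereocentres.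

Is there one stage on the path, or more? The path has a single stage. How do the partners meet at the top, and how far apart are the reacting atoms there? The transition state is endo, with the carbonyl group at C3 s-cis to the N4-C8 bond, and the optimised structure has C8-C2 at 2.36 Å and C7-N6 at 1.99 Å at the transition state. For scale, the calculation has C8-C2 at 1.58 Å at the product end of the path and C7-N6 at 1.47 Å.

The bond orders are of Wiberg's kind, in the IAO basis and the charges are IAO charges, at B3LYP-D3(BJ)/def2-SVP. On that footing, how much bonding do those distances carry? The bond order of C8-C2 at the transition state, 0.30, is smaller than that of C7-N6, 0.45. Measured against the whole change, C8-C2 stands at 31% of its change in bond order at the transition state, and C7-N6 stands at 46% of its change in bond order. Where does this point lie between the two ends? The two forming bonds have made 39% of their change in bond order on average, and the saddle point is early.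

What has become of C2-N6, and of C8-C3 and C7-N4 on partner A? The calculation assigns a bond order of 1.52 for C2-N6 at the transition state, a bond order of 1.19 for C8-C3 and a bond order of 1.34 for C7-N4. Which partner gives electrons? Partner A has given up 0.03 e of charge at the transition state, and partner B has taken up 0.03 e of charge at the transition state.

Now the energies. Unless the sentence names something else, read every energy as electronic energy at ωB97M-V/def2-TZVP on geometries from B3LYP-D3(BJ)/def2-SVP in the gas phase and every barrier as measured from the complex of the two partners. How high is the climb? The calculation arrives at a 14.9 kcal/mol barrier above the complex of the two partners, in electronic energy at ωB97M-V/def2-TZVP//B3LYP-D3(BJ)/def2-SVP in the gas phase. What does it cost to bend each partner into shape, and what comes back once they interact? The 16.4 kcal/mol of electronic energy to distort partner A, the 9.3 kcal/mol of electronic energy to distort partner B and the electronic interaction energy of -20.2 kcal/mol between them add up to the barrier of 5.5 kcal/mol in electronic energy above the separated molecules at B3LYP-D3(BJ)/def2-SVP in the gas phase. Where does the step end? The path closes with a reaction energy that comes to -36.2 kcal/mol between the minima at the two ends of the path, in electronic energy at ωB97M-V/def2-TZVP//B3LYP-D3(BJ)/def2-SVP in the gas phase.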